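Let us start with the two rings on the board, `C[C:8]1=[C:1](C(C)(C)C)[CH2:3][C:4](=O)[O:6][CH2:9]1` and `C[C:8]1=[C:1](F)[CH2:3][C:4](=O)[O:6][CH2:9]1`. Both are six-membered lactones. The ring carbon C1 carries the group we vary: tert-butyl in one member, fluoro in the other. C1 is double-bonded to C8, and C8 carries a methyl group. The other neighbour of C1 is the methylene C3, which is bonded to the carbonyl carbon C4. Across the ring, the methylene C9 is bonded to the ring oxygen O6. The tert-butyl member is written out as `CC(C)(C)[C:1]1=[C:8](C)[CH2:9][O:6][C:4](=O)[CH2:3]1>>CC(C)(C)[C:1]([C:8](C)=[CH2:9])=[CH2:3].O=[C:4]=[O:6]`, and the fluoro member runs the same way. C3-C4 breaks and C9-O6 breaks, carbon dioxide leaves, and a diene remains. C3-C1 rises to a double bond, C8-C9 rises to a double bond, C4-O6 rises to a double bond, and C1-C8 drops to a single bond. The change therefore sits on C1, an atom that keeps its neighbours and changes only its bond orders, right next to C3, which loses its bond to C4.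

What should one group do that the other does not? The forecaster reasoned that the tert-butyl group on C1 and the methyl group on C8 would press against each other in the reactant. It reasoned that the opening ring would give the tert-butyl group room, and that this relief should lower the barrier. The forecaster thought the fluoro group would bring no such relief, and it judged that its electronic effects would largely cancel. The forecaster expected the tert-butyl member to have the lower barrier, and it guessed a size for the gap.

The level is ωB97M-V/def2-TZVP//B3LYP-D3(BJ)/def2-SVP in the gas phase and the energies are given in electronic energy, unless something else is named; a barrier is counted from the reactant at its lowest located minimum. On the order of the two members, the blind forecast that the tert-butyl member would have the lower barrier does not hold: the barrier in electronic energy above the reactant at its lowest located minimum at ωB97M-V/def2-TZVP//B3LYP-D3(BJ)/def2-SVP in the gas phase for the tert-butyl member, 44.5 kcal/mol, is higher than that for the fluoro member, 43.4 kcal/mol. The blind forecast of 2.0 kcal/mol for the gap by which the tert-butyl member would lie below the other, both barriers taken in electronic energy above the reactant at its lowest located minimum at ωB97M-V/def2-TZVP//B3LYP-D3(BJ)/def2-SVP in the gas phase, came out 3.1 kcal/mol too large. Put as one change on C1, the barrier in electronic energy above the reactant at its lowest located minimum at ωB97M-V/def2-TZVP//B3LYP-D3(BJ)/def2-SVP in the gas phase of the tert-butyl member lies 1.1 kcal/mol above that of the fluoro member.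

Now we walk to the two transition states and take the bonds one at a time. C3 is bonded to C1, the carbon that carries the group. The next bond to ask about is C3-C4, then C9-O6. The bond orders are of Wiberg's kind, in the IAO basis, at B3LYP-D3(BJ)/def2-SVP. At the transition state of the tert-butyl member, C3-C4 is less advanced than C9-O6, and at the transition state of the fluoro member, C9-O6 is further along than C3-C4. Across the whole set of progress measures, the two members are about the same in the mean share of their change in bond order that the two breaking bonds have made, the share of its change in bond order that C3-C4 has made, the share of its change in bond order that C9-O6 has made and the synchronicity, all at the transition state. As for the place of the saddle point on the path, the transition state is central in both members.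

Where does the step end? Counting carbon dioxide and the diene as the far side, the reaction energy in electronic energy between the separate, relaxed molecules of the two sides at ωB97M-V/def2-TZVP//B3LYP-D3(BJ)/def2-SVP in the gas phase for the fluoro member, 0.7 kcal/mol, and that for the tert-butyl member, 1.3 kcal/mol, are about the same. We close on the barriers once more: the barrier in electronic energy above the reactant at its lowest located minimum at B3LYP-D3(BJ)/def2-SVP in the gas phase for the fluoro member, 38.5 kcal/mol, and that for the tert-butyl member, 38.9 kcal/mol, are about the same.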